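`CCC[CH2:4][CH2:8][Se@:7](C)=[O:1]`

Open your notes and start with the selenium atom, Se7, in the reactant. What sits on it? Three groups that you can read straight off the drawing: a methyl group, the oxygen O1 on a double bond, and the methylene carbon C8. What sits next to C8? A second methylene carbon, C4. And what does C4 carry? The propyl chain, a further hydrogen, and the hydrogen that we will call H4. Trace the reacting atoms with your finger and you get a short chain: O1 on Se7, Se7 on C8, C8 on C4, and H4 on C4.

Here is the reaction as drawn: `CCC[CH2:4][CH2:8][Se@:7](C)=[O:1]>>CCC[CH:4]=[CH2:8].C[Se:7][OH:1]`.

As drawn, from left to right, this step is a selenoxide syn elimination.

Now compare the two sides with me. What has happened on the right? You see two molecules where the left side has one. One of them holds Se7 with its methyl group and O1, and the former H4 now sits on O1. The other is a chain of five carbons with a double bond between C4 and C8. So you can count the drawn changes for yourself: one bond forms and two break. H4-O1 forms, H4-C4 breaks, and C8-Se7 breaks, while C4-C8 rises to a double bond and O1-Se7 drops to a single bond.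

You need two conventions for the walk along the path. Energies are given in electronic energy at B3LYP-D3(BJ)/def2-SVP in the gas phase, unless something else is named, and a barrier is counted from the minimum at the reactant end of the path. Bond orders are Wiberg bond orders in the IAO basis.

Keep your eyes on three bonds now: H4-O1, H4-C4 and C8-Se7. Take a point on the climb. At 27% of the stretch of the path in which the bonds change the electronic energy at B3LYP-D3(BJ)/def2-SVP in the gas phase is 12.2 kcal/mol above the minimum at the reactant end of the path, with H4-O1 at 1.71 Å (bond order 0.12), H4-C4 at 1.13 Å (0.80), C8-Se7 at 2.34 Å (0.69).

Where does the transition state lie? The transition state comes at 48% of the stretch of the path in which the bonds change. How high is it? For this saddle point the calculation has a barrier in electronic energy above the minimum at the reactant end of the path at B3LYP-D3(BJ)/def2-SVP in the gas phase that comes to 18.6 kcal/mol. Right beside it stands a barrier in electronic energy above the minimum at the reactant end of the path at ωB97M-V/def2-TZVP//B3LYP-D3(BJ)/def2-SVP in the gas phase that comes to 26.3 kcal/mol.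

And how far have the three bonds moved at that saddle point? The three forming and breaking bonds have made 46% of their change in bond order at the transition state, on average: by that measure (under 40% early, over 60% late) it is central; where it lies on the way, in per cent of the stretch, is another measure. The path runs in one stage.

Now walk on past the saddle point, and look once more at H4 with its neighbours O1 and C4, and at the pair C8 and Se7. At 96% of the stretch of the path in which the bonds change the electronic energy at B3LYP-D3(BJ)/def2-SVP in the gas phase is 0.8 kcal/mol above the minimum at the reactant end of the path, with H4-O1 at 0.98 Å (bond order 0.80), H4-C4 at 1.95 Å (0.06), C8-Se7 at 2.86 Å (0.09).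

The point at 96% of that stretch is not the path's end: its energy stands 8.4 kcal/mol above the minimum at the product end of the path. The step comes out with a -7.6 kcal/mol reaction energy in electronic energy between the minima at the two ends of the path at B3LYP-D3(BJ)/def2-SVP in the gas phase.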